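`COC(=O)[C:9](C)=[N+:6]=[N-:3].[CH:1]#[CH:8]`

The bonds to sort out are C9-C1, N3-C8, C9-N6, C1-C8 and N6-N3, all of them in `COC(=O)[C:9](C)=[N+:6]=[N-:3].[CH:1]#[CH:8]>>COC(=O)[C@:9]1(C)[N:6]=[N:3][CH:8]=[CH:1]1`. The step drawn here, read from left to right, is a 1,3-dipolar cycloaddition of a diazo compound to an alkyne.

Two of the five are new: C9-C1 forms and N3-C8 forms. Nothing breaks as drawn, so the other three are a matter of bookkeeping on bond order. C9-N6 drops to a single bond: it is drawn double in the diazo compound and single in the product. C1-C8 is drawn triple in the alkyne and double in the product. N6-N3 is drawn double on both sides, so the drawing alone is silent on that bond, and I leave it to the bond orders.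

Now the partners, atom by atom. The diazo compound `COC(=O)[C:9](C)=[N+:6]=[N-:3]` has the chain C9, N6, N3, with a formal plus charge on N6 and a formal minus charge on N3. N6 is bonded only to C9 and N3, and the chain ends at N3, which bears nothing else. C9 bears two groups: a methyl group and a methyl ester group, joined through the carbonyl carbon. C9 carries no hydrogen. The other partner, `[CH:1]#[CH:8]`, is ethyne: C1 and C8 each bear one hydrogen and nothing else. Note for later: every substituent of this step sits on one reacting atom, C9, and the other three atoms that gain a new bond, N3, C1 and C8, carry no group at all.

The product `COC(=O)[C@@:9]1(C)[CH:1]=[CH:8][N:3]=[N:6]1` has a five-membered ring, running C9, N6, N3, C8, C1 and back to C9. The formal charges are gone. Inside the ring, N6-N3 and C1-C8 are drawn as the two double bonds. C9 now has four single bonds, to the methyl group, the ester group, N6 and C1, and it is drawn as a stereocentre. At the saddle point the reacting atoms form a ring of five atoms.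

At B3LYP-D3(BJ)/def2-SVP in the gas phase: electronic energies, counted from the complex of the two partners; a bond's progress is the share made of its change in Wiberg bond order between the path's two ends. 19.4 kcal/mol up to the saddle point, -40.5 kcal/mol from end to end of the path. At the saddle point C9-C1 measures 2.21 Å (bond order 0.31) and N3-C8 measures 2.26 Å (bond order 0.29). On the mean the two forming bonds have come 29% of their way at the saddle point; the 221 steps of its class computed alike show a median of 26%, eight of ten between 23% and 30%: this step lies at the upper edge of that span. Halved at the median of their reaction energies, -44.2 kcal/mol, these steps show a median of 25% at the saddle points of the more downhill half and of 28% in the other half: in this class the bonds have come less far at the saddle points of the more downhill steps; this step is of the less downhill half. Three classes, computed alike and ordered by their median reaction energies, each with that median and, behind it, the median of how far the bonds have come at its saddle points: this step's own class, 221 steps: -44.2 kcal/mol, 26%; 2,092 steps of the kind a Claisen-type [3,3]-sigmatropic rearrangement of an allyl vinyl or allyl aryl ether, sulfide or amine: -16.3 kcal/mol, 44%; 62 steps of the kind a 1,3-dipolar cycloaddition of nitrous oxide to an alkene: +0.9 kcal/mol, 42%. At the more reliable ωB97M-V/def2-TZVP the median reaction energy for the 1,3-dipolar cycloaddition of nitrous oxide to an alkene would be about -5 kcal/mol in place of +0.9 kcal/mol, so over half of the steps counted for it are downhill, not uphill.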